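At the reactant end of the path the ring is whole, and the step as drawn is `O=[S@@:9]1[O:2][CH2:3][CH:5]=[CH:7][C@@H:4]1c1ccco1>>O=[S:9]=[O:2].c1coc(/[CH:4]=[CH:7]/[CH:5]=[CH2:3])c1`. S9 carries an exocyclic oxygen and is bonded to O2 and to C4. O2 is bonded to C3, C3 to C5, C5 to C7 by the ring's double bond, and C7 to C4. The ring drawn in this way has six atoms. C4 also carries the furan ring, bonded through the ring carbon next to the furan oxygen.

The step drawn here, read from left to right, is a retro-hetero-Diels-Alder loss of sulfur dioxide from a sultine to a diene.

Setting the two sides against each other, two bonds break: C4-S9 and C3-O2. S9 leaves with O2 and its exocyclic oxygen as `O=[S:9]=[O:2]`, and the four carbons C3, C5, C7 and C4 stay joined in the chain of the diene `[CH2:3]=[CH:5]/[CH:7]=[CH:4]/c1ccco1`. In that chain C4-C7 and C5-C3 rise to double bonds, and C7-C5 drops to a single bond. O2-S9 rises to a double bond. The reacting atoms form a ring of six at the transition state, in an endo shape.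

Energies and bond orders come next. What follows is electronic energy at B3LYP-D3(BJ)/def2-SVP in the gas phase wherever nothing else is named, with each barrier counted from the minimum at the reactant end of the path. Here by bond order is meant the Wiberg bond order in the IAO basis. On the climb, the atoms to look at are C4, S9, C3 and O2: 26% into the stretch of the path in which the bonds change, the electronic energy at B3LYP-D3(BJ)/def2-SVP in the gas phase stands at 6.0 kcal/mol above the minimum at the reactant end of the path; C4-S9 is 2.08 Å long (bond order 0.62), C3-O2 is 1.46 Å long (0.90).

The path runs in one stage. How high does that path reach above the whole ring? The calculation gives a barrier of 16.8 kcal/mol in electronic energy above the minimum at the reactant end of the path at B3LYP-D3(BJ)/def2-SVP in the gas phase. Right beside it stands a barrier of 24.0 kcal/mol in electronic energy above the minimum at the reactant end of the path at ωB97M-V/def2-TZVP//B3LYP-D3(BJ)/def2-SVP in the gas phase.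

Where on the path does the transition state lie? The transition state comes at 62% of the stretch of the path in which the bonds change.

How far has the change in bond order gone at that saddle point? The two breaking bonds have made 56% of their change in bond order at the transition state, on average: by that measure (under 40% early, over 60% late) it is central; where it lies on the way, in per cent of the stretch, is another measure.

Past the transition state, look again at C4, S9, C3 and O2: 99% into the stretch of the path in which the bonds change, the electronic energy at B3LYP-D3(BJ)/def2-SVP in the gas phase stands at 6.5 kcal/mol above the minimum at the reactant end of the path; C4-S9 is 2.73 Å long (bond order 0.08), C3-O2 is 2.56 Å long (0.06).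

The point at 99% of that stretch is not the path's end: its energy stands 2.6 kcal/mol above the minimum at the product end of the path. The step comes with a reaction energy of 3.9 kcal/mol in electronic energy between the minima at the two ends of the path at B3LYP-D3(BJ)/def2-SVP in the gas phase.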